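I need the bonds that are made and broken, and I read them off the drawn step: `CC([N:4]1Cc2c(CC1)n(Cc1ccccc1)nc2-c1ccc(cc1)F)C.[Br:8][CH2:2]C=C>>C=C[CH2:2][N@@+:4]1(C(C)C)CCc2c(c(-c3ccc(F)cc3)nn2Cc2ccccc2)C1.[Br-:8]`. N4-C2 forms. C2-Br8 breaks. The change drawn is a halide displacement at carbon by a tertiary amine. In the substrate N4 carries the isopropyl group and two ring carbons. In the product it carries four carbons and a positive formal charge. C2 is the methylene carbon of the allyl bromide, and Br8 appears on the product side as bromide. The fluorophenyl and benzyl groups stand unchanged on both sides.

Three questions now. How high is the saddle point? Does that height change with the kind of energy? Does it change with the zero I count from?

I fix the convention: barriers start from the separate molecules, in gas-phase electronic energy, except where stated. A neural network potential named OrbMol v2 supplied the structures and energies. The saddle point of this step carries a barrier that comes to 20.3 kcal/mol above the separate molecules, in electronic energy. The barrier belongs to one initial conformer.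

Next I turn to the kind of energy. I go straight from the bare electronic energy to free energy. The treatment of low modes after Grimme places each vibration's entropy between that of a harmonic oscillator and that of a free rotor, the softer the vibration the closer to the rotor, and it keeps zero-point energy and enthalpy harmonic. The barrier measured from the separate molecules grows by 15.0 kcal/mol when free energy (298 K and 1 atm, low modes after Grimme) is used instead of electronic energy. I write that down as a barrier that comes to 35.3 kcal/mol above the separate molecules, in free energy.

Now the zero. The substrate and the allyl bromide can be taken apart from each other, or taken as the pair they form. Counting from the two partners' complex instead of the separate molecules adds 9.0 kcal/mol to the electronic barrier. The saddle point then carries a barrier that comes to 29.3 kcal/mol above the complex of the two partners, in electronic energy. I finish with its counterpart, a barrier that comes to 30.9 kcal/mol above the complex of the two partners, in free energy. The potential mimics ωB97M-V/def2-TZVPD.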